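I start from the drawing: `C[C:1](=O)[O:3]/[C:8](C)=[C:5](/C(F)(F)F)[C:2](C(F)(F)F)=[O:4]>>C[C:1](=O)[O:4]/[C:2](C(F)(F)F)=[C:5](/C(F)(F)F)[C:8](C)=[O:3]`. C1 is the acetyl carbon and carries a methyl group. It sits on O3, and O3 sits on C8. C8 bears a methyl group and is double-bonded to C5. C5 bears a trifluoromethyl group and is joined to C2. C2 bears a trifluoromethyl group and is the carbonyl carbon of O4.

The step drawn here, read from left to right, is a 1,5-shift of an acyl group between the two oxygens of an enol ester of a 1,3-dicarbonyl compound.

I read the changes now. O4-C1 forms. O3-C1 breaks. C2-C5 rises to a double bond, and C8-O3 rises to a double bond. O4-C2 drops to a single bond, and C5-C8 drops to a single bond. The methyl end now holds the ketone, and the trifluoromethyl end holds the ester oxygen.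

How high is the climb? The forecaster reasoned that the trifluoromethyl group on C2 would make O4 a poor nucleophile. It reasoned that O3 would leave readily from a stabilised enol system. The forecaster judged that adding a weak oxygen nucleophile to an ester carbonyl would be costly without a proton relay.

And where does the step end? The forecaster thought that a carbonyl next to a trifluoromethyl group would be destabilised. It reasoned that an alkene carbon bearing both an oxygen and a trifluoromethyl group would be stabilised. The forecaster expected the lost push-pull conjugation to temper that gain. The forecaster expected the shift onto O4 to run mildly downhill.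

I turn to the calculation and fix the terms: unless something else is named, an energy here is an electronic energy at ωB97M-V/def2-TZVP on geometries from B3LYP-D3(BJ)/def2-SVP in the gas phase, and a barrier is counted from the reactant at its lowest located minimum. The calculation gives a barrier in electronic energy above the reactant at its lowest located minimum at ωB97M-V/def2-TZVP//B3LYP-D3(BJ)/def2-SVP in the gas phase that comes to 13.9 kcal/mol. Set against that climb, the blind forecast of 28.0 kcal/mol for the barrier in electronic energy above the reactant at its lowest located minimum at ωB97M-V/def2-TZVP//B3LYP-D3(BJ)/def2-SVP in the gas phase lies 14.1 kcal/mol over the calculated value.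

I move on from the bare electronic energy. With zero-point energy included I have a barrier in electronic energy with zero-point energy above the reactant at its lowest located minimum at ωB97M-V/def2-TZVP//B3LYP-D3(BJ)/def2-SVP in the gas phase that comes to 13.5 kcal/mol. For enthalpy I get a barrier in enthalpy above the reactant at its lowest located minimum at ωB97M-V/def2-TZVP//B3LYP-D3(BJ)/def2-SVP in the gas phase that comes to 12.9 kcal/mol.

The free energy of activation is the free-energy difference between the saddle point and the reactant, the quantity that enters the rate. The harmonic treatment gives a barrier in free energy (harmonic, 1 atm) above the reactant at its lowest located minimum at ωB97M-V/def2-TZVP//B3LYP-D3(BJ)/def2-SVP in the gas phase that comes to 15.3 kcal/mol. Treating the low modes after Grimme gives a barrier in free energy (low modes after Grimme, 1 atm) above the reactant at its lowest located minimum at ωB97M-V/def2-TZVP//B3LYP-D3(BJ)/def2-SVP in the gas phase that comes to 14.5 kcal/mol.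

Now the standard state, harmonic first: I read a barrier in free energy (harmonic, 1 M) above the reactant at its lowest located minimum at ωB97M-V/def2-TZVP//B3LYP-D3(BJ)/def2-SVP in the gas phase that comes to 15.3 kcal/mol. With the low modes after Grimme I read a barrier in free energy (low modes after Grimme, 1 M) above the reactant at its lowest located minimum at ωB97M-V/def2-TZVP//B3LYP-D3(BJ)/def2-SVP in the gas phase that comes to 14.5 kcal/mol.

I commit to the barrier and go to the far end of the step. The step ends with a reaction energy in electronic energy between the minima at the two ends of the path at ωB97M-V/def2-TZVP//B3LYP-D3(BJ)/def2-SVP in the gas phase that comes to 2.4 kcal/mol. I also note a reaction energy in electronic energy between the minima at the two ends of the path at B3LYP-D3(BJ)/def2-SVP in the gas phase that comes to 2.2 kcal/mol. I finish with a reaction energy in electronic energy between the separate, relaxed molecules of the two sides at ωB97M-V/def2-TZVP//B3LYP-D3(BJ)/def2-SVP in the gas phase that comes to 1.4 kcal/mol. The blind forecast of -3.0 kcal/mol for the reaction energy in electronic energy between the separate, relaxed molecules of the two sides at ωB97M-V/def2-TZVP//B3LYP-D3(BJ)/def2-SVP in the gas phase lies 4.4 kcal/mol under the calculated value.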